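Let us start with what is on the board, `C1CC1[C@@H:1]1C[CH:3]=[CH:9][CH:2]=[CH:8]1`. C1 is a saturated ring carbon that carries a cyclopropyl group and the hydrogen H1. Next to it, going one way round, come C8, C2, C9 and C3, the four carbons of the diene; going the other way, one methylene group links C1 to C3. In this step H1-C1 breaks and H1-C3 forms. C1-C8 rises to a double bond, C8-C2 drops to a single bond, C2-C9 rises to a double bond and C9-C3 drops to a single bond. We end at `C1CC1[C:1]1=[CH:8][CH:2]=[CH:9][CH2:3]C1`, where the cyclopropyl group stands on a carbon of the diene and C3 has become a methylene.

How high is the climb, judged from the drawing alone? The forecaster reasoned that a hydrogen bridging the two ends of a diene inside a six-membered ring should sit uncomfortably, so the climb should be intrinsically costly. It reasoned that C1 would become partly electron-deficient while its bond to hydrogen gives way, and that the cyclopropyl group should stabilise such a centre. The forecaster therefore expected something below its generic value for such rings.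

For the energy balance, the forecaster thought that the product's diene should profit from its extra substituent. It also expected the cyclopropyl group to interact with the diene once attached to it directly.

Now we need our convention: the level is ωB97M-V/def2-TZVP//B3LYP-D3(BJ)/def2-SVP in the gas phase and the energies are given in electronic energy, unless something else is named; a barrier is counted from the reactant at its lowest located minimum. For the saddle point we write down a barrier in electronic energy above the reactant at its lowest located minimum at ωB97M-V/def2-TZVP//B3LYP-D3(BJ)/def2-SVP in the gas phase that comes to 42.5 kcal/mol. On the barrier, the blind forecast of 37.0 kcal/mol for the barrier in electronic energy above the reactant at its lowest located minimum at ωB97M-V/def2-TZVP//B3LYP-D3(BJ)/def2-SVP in the gas phase came out 5.5 kcal/mol too low. Between the two sides the calculation finds a -2.7 kcal/mol reaction energy in electronic energy between the separate, relaxed molecules of the two sides at ωB97M-V/def2-TZVP//B3LYP-D3(BJ)/def2-SVP in the gas phase. The blind forecast of -3.0 kcal/mol for the reaction energy in electronic energy between the separate, relaxed molecules of the two sides at ωB97M-V/def2-TZVP//B3LYP-D3(BJ)/def2-SVP in the gas phase came out 0.3 kcal/mol too low, which counts as a hit.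

That same saddle point carries other numbers as well: with the saddle point and the minima on both sides kept as optimised at B3LYP-D3(BJ)/def2-SVP, the barrier in electronic energy above the reactant at its lowest located minimum in the gas phase comes to 40.5 kcal/mol at B3LYP-D3(BJ)/def2-SVP, 41.2 kcal/mol at B3LYP-D3(BJ)/def2-TZVP, 42.7 kcal/mol at ωB97X-D/def2-SVP, 43.0 kcal/mol at ωB97X-D/def2-TZVP and 42.5 kcal/mol at ωB97M-V/def2-TZVP. Taking the shifts one at a time, set against B3LYP-D3(BJ)/def2-SVP, B3LYP-D3(BJ)/def2-TZVP//B3LYP-D3(BJ)/def2-SVP moves the barrier, counted from the reactant at its lowest located minimum, by 0.6 kcal/mol, which counts as about the same, both in electronic energy in the gas phase. With the other functional, set against B3LYP-D3(BJ)/def2-SVP, ωB97X-D/def2-SVP//B3LYP-D3(BJ)/def2-SVP raises the barrier, counted from the reactant at its lowest located minimum, by 2.2 kcal/mol, both in electronic energy in the gas phase. And finally, set against B3LYP-D3(BJ)/def2-SVP, ωB97X-D/def2-TZVP//B3LYP-D3(BJ)/def2-SVP raises the barrier, counted from the reactant at its lowest located minimum, by 2.5 kcal/mol, both in electronic energy in the gas phase.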